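The bonds to be made and broken are read off the reaction `O=[c:6]1[o:3][n:2][c:1](-[c:7]2ccccc2C(F)F)[o:5]1>>O=[C:6]=[O:3].FC(F)c1cccc[c:7]1[N:2]=[C:1]=[O:5]`: C7-N2 forms, and C7-C1, N2-O3 and C6-O5 break. Beside these, C1-O5 and O3-C6 each rise to a double bond. The reactant `O=[c:6]1[o:3][n:2][c:1](-[c:7]2ccccc2C(F)F)[o:5]1` is built on a five-membered ring of C1, N2, O3, C6 and O5, in which N2 is bonded to O3, both O3 and O5 are bonded to C6, and C6 bears a carbonyl oxygen outside the ring. C1 carries the aryl group through C7, and the benzene ring of that group has a difluoromethyl group on the carbon next to C7. On the product side the ring no longer exists: C6, O3 and the carbonyl oxygen make up carbon dioxide `O=C=O`, and all remaining atoms make up the isocyanate `[O:5]=[C:1]=[N:2][c:7]1ccccc1C(F)F`. In the isocyanate C7 is bonded to N2, N2 to C1 and C1 to O5. The aryl group has thus exchanged one neighbour for another, C1 for N2. None of the bonds of the difluoromethyl group is among those that change. One molecule enters and two leave, and all six changes belong to a single reaction step with one saddle point between the reactant and the products. What the drawn structures leave open is how high that saddle point stands.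

No structure was relaxed in a solvent: each number there rests on single points at the gas-phase geometries and is set against the gas phase; energies are electronic, at B3LYP-D3(BJ)/def2-SVP, the barrier counted from the minimum at the reactant end of the path; 0.5 kcal/mol or less counts as about the same. For this step the calculation arrives at a barrier of 40.1 kcal/mol in the gas phase. C7 stands in both C7-C1 and C7-N2. The conductor-like model lowers the barrier by 0.3 kcal/mol in acetonitrile and lowers it by 0.1 kcal/mol in toluene: both count as about the same as in the gas phase. N2 and O3 are the ring neighbours whose bond breaks at nitrogen. SMD lowers the barrier by 0.3 kcal/mol in acetonitrile and leaves it unchanged to the tenth of a kcal/mol in toluene: both count as about the same as in the gas phase. C6 and O5 are another ring pair whose bond breaks. Which of the two continuum models is used, the conductor-like one or SMD, moves the barrier by no more than 0.5 kcal/mol for either solvent. The ring oxygen O5 stays on C1 and ends in the isocyanate group, whereas O3 stays on C6 and ends in carbon dioxide. Charges are IAO charges. The labelled atoms are the ring atoms C1, N2, O3, C6 and O5 and the aryl carbon C7: at them C7-N2 forms, C7-C1, N2-O3 and C6-O5 break, and C1-O5 and O3-C6 each rise to a double bond. At the transition state the labelled atoms bear 0.35 e more charge, signs aside, than at the reactant end of the path. In every 100 steps computed alike whose labelled atoms bear over 0.10 e more charge, signs aside, at the transition state, acetonitrile in the conductor-like model lowers the barrier in 64, raises it in 15 and leaves it about the same in 21: this step belongs to the 21 with about the same barrier; in SMD acetonitrile leaves this step's barrier about the same.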